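`COC(=O)C[N-:8]/[N+:9](C)=[N:4]/C.C[CH:3]=[CH2:2]`

What does the group on N8 do to the barrier when propene adds across this three-nitrogen chain?

Let us take it slowly and begin with what the drawings show. The two reactants `C/[N:4]=[N+:9](\C)[N-:8]CC(=O)OC` and `CCOC(=O)[N-:8]/[N+:9](C)=[N:4]/C` both hold a chain of N8, N9 and N4, with a formal negative charge on N8, a formal positive charge on N9 and a methyl group on each of N9 and N4. Propene, `[CH2:2]=[CH:3]C`, brings C2 and C3, and its methyl group sits on C3. N4-C2 forms and N8-C3 forms, so a ring of five atoms closes. The change sits on N8 itself, an atom that gains a bond. In the (methoxycarbonyl)methyl member a methylene stands between N8 and the ester; in the ethoxycarbonyl member the ester carbonyl is bonded directly to N8.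

From these drawings the forecaster reasoned that the methylene would let the ester act only inductively. N8 in that member was expected to keep a high-lying lone pair. In the ethoxycarbonyl member the negative charge should spread into the carbonyl. That delocalization should make N8 a poorer nucleophile toward propene. The forecaster argued that forming N8-C3 would also disturb this conjugation. The forecaster concluded that the (methoxycarbonyl)methyl member would have the lower barrier and guessed a size for the gap.

Energies are given in electronic energy at ωB97M-V/def2-TZVP//B3LYP-D3(BJ)/def2-SVP in the gas phase, unless something else is named, and a barrier is counted from the separated molecules. The blind forecast that the (methoxycarbonyl)methyl member would have the lower barrier does not hold: the barrier in electronic energy above the separated molecules at ωB97M-V/def2-TZVP//B3LYP-D3(BJ)/def2-SVP in the gas phase for the (methoxycarbonyl)methyl member, 25.4 kcal/mol, is higher than that for the ethoxycarbonyl member, 11.0 kcal/mol. As for the size of the gap, the blind forecast of 3.0 kcal/mol for the gap by which the (methoxycarbonyl)methyl member would lie below the other, both barriers taken in electronic energy above the separated molecules at ωB97M-V/def2-TZVP//B3LYP-D3(BJ)/def2-SVP in the gas phase, came out 17.4 kcal/mol too large. In the calculation, the barrier in electronic energy above the separated molecules at ωB97M-V/def2-TZVP//B3LYP-D3(BJ)/def2-SVP in the gas phase of the ethoxycarbonyl member lies 14.4 kcal/mol below that of the (methoxycarbonyl)methyl member. For comparison, the barrier in electronic energy above the separated molecules at B3LYP-D3(BJ)/def2-SVP in the gas phase for the (methoxycarbonyl)methyl member, 19.5 kcal/mol, is higher than that for the ethoxycarbonyl member, 4.0 kcal/mol.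

Now look at each transition state. Bond orders are Wiberg bond orders in the IAO basis and charges are IAO charges, at B3LYP-D3(BJ)/def2-SVP. The group stands on N8. The bonds to ask about are N8-C3 and N4-C2. Taking the members in turn, at the transition state of the (methoxycarbonyl)methyl member, N4-C2 and N8-C3 are about equally far along, and N4-C2 and N8-C3 are about equally far along at the transition state of the ethoxycarbonyl member. The transition state is early in both members. Beyond these two bonds, the two members are about the same in the mean share of their change in bond order that the two forming bonds have made, the charge on N8, the charge on C2 and the synchronicity, all at the transition state.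

At the end of the step, with the ring closed, the reaction energy in electronic energy between the separate, relaxed molecules of the two sides at ωB97M-V/def2-TZVP//B3LYP-D3(BJ)/def2-SVP in the gas phase for the ethoxycarbonyl member, -51.3 kcal/mol, is lower than that for the (methoxycarbonyl)methyl member, -34.0 kcal/mol.

Two reacting atoms remain to look at, N4 and C3. At N4, the charge on N4 at the transition state of the ethoxycarbonyl member, -0.17 e, is more positive than that at the transition state of the (methoxycarbonyl)methyl member, -0.21 e. At C3, the charge on C3 at the transition state of the ethoxycarbonyl member, -0.06 e, is more positive than that at the transition state of the (methoxycarbonyl)methyl member, -0.10 e.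

Does the charge on C3 at the transition state go along with the barrier in this pair?

In this pair the lower barrier in electronic energy above the separated molecules at ωB97M-V/def2-TZVP//B3LYP-D3(BJ)/def2-SVP in the gas phase goes with the less negative charge on C3 at the transition state.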